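What is the barrier of this step in two kinds of calculation, and what do I allow for on a next step of its kind?

Let us begin with the step as drawn: `c1ccc(C/[CH:8]=[CH:2]/[CH2:7][SiH3:9])cc1>>c1ccc(C[C@@H:8]([SiH3:9])[CH:2]=[CH2:7])cc1`

The step drawn here, read from left to right, is a 1,3-silyl shift of an allylsilane.

Start with the groups on the reacting atoms of the reactant. Si9 carries three hydrogens and one carbon, C7. C7 is a methylene carbon: it bears two hydrogens and the silyl group, and its remaining neighbour is C2. C2 bears one hydrogen and is joined by the double bond to C8. C8 also bears one hydrogen, and its remaining substituent is a benzyl group, a methylene carbon joined to an unsubstituted phenyl ring. That methylene carbon and the six-membered ring carry no labels and stand outside the reacting atoms. The C2-C8 double bond is drawn trans, with the benzyl group and C7 on opposite sides of it. No oxygen, nitrogen or halogen stands anywhere in the molecule.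

Now the bonds. All the changes lie among Si9, C7, C2 and C8. Si9-C7 breaks and Si9-C8 forms, so the silyl group passes from one end of the three-carbon allyl unit to the other, with its three hydrogens still on silicon. C2-C8 drops to a single bond, and C7-C2 rises to a double bond. Every bond to the benzyl group is the same on both sides of the arrow.

What is new in the product is a vinyl group, ending in C7 as a terminal methylene, and a stereocentre at C8, drawn with one configuration. C8 now bears hydrogen, the silyl group, the benzyl group and C2.

Gas phase, electronic energies, barriers from the reactant at its lowest located minimum; the geometries come from B3LYP-D3(BJ)/def2-SVP.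

From B3LYP-D3(BJ)/def2-SVP to B3LYP-D3(BJ)/def2-TZVP this step's barrier goes from 50.2 kcal/mol to 49.0 kcal/mol: by -1.2 kcal/mol.

The class's own record, 138 steps computed alike: a median move of -1.3 kcal/mol, eight of ten from -1.6 kcal/mol to -0.9 kcal/mol: this step lies inside that span.

What to allow for on a next step of this class computed alike: 0.4 kcal/mol around the barrier at B3LYP-D3(BJ)/def2-SVP with the class's median added, as in eight of ten or more of these steps.

For this step the sum is 48.9 kcal/mol and the barrier at B3LYP-D3(BJ)/def2-TZVP 49.0 kcal/mol: 0.1 kcal/mol apart, within the allowance; taken as it is, the barrier at B3LYP-D3(BJ)/def2-SVP misses that at B3LYP-D3(BJ)/def2-TZVP by 1.2 kcal/mol; this step is itself among the 138 steps counted.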